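Start with the ring of atoms in which the bonds change, and read it off the reaction as drawn: `C/[N+:1]([O-:8])=[CH:6]/C1CC1.C/[CH:5]=[CH:4]/OC(F)(F)F>>C[N:1]1[O:8][C@@H:4](OC(F)(F)F)[C@H:5](C)[C@@H:6]1C1CC1`. Which atoms belong to it? O8, N1 and C6 come from the left-hand molecule, while C4 and C5 come from the alkene. At the saddle point these reacting atoms form a ring of five atoms, and the shape of that transition state is exo. Endo and exo go by the alkene's methyl group here, and not by its ether group. What must change on the way across? Two bonds form, C6-C5 and O8-C4. C6-N1 drops to a single bond, and C5-C4 drops to a single bond as well. Look at the substituents too: C6 carries the cyclopropyl group, C5 a methyl group and C4 the trifluoromethoxy group. As drawn, from left to right, this step is a 1,3-dipolar cycloaddition of a nitrone to an alkene.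

Where do the structures come from? The saddle point and the minima on both sides were optimised at B3LYP-D3(BJ)/def2-SVP in gas phase, and every other level you meet today is a single point on those geometries. That leaves you with three open questions. How high is the barrier at the geometry's own level? What does each other level give for this saddle point? And how far does each value stand from the first one?

Unless the sentence names something else, read every energy as electronic energy at B3LYP-D3(BJ)/def2-SVP in the gas phase and every barrier as measured from the separated molecules. The calculation gives this step a 10.5 kcal/mol barrier above the separated molecules, in electronic energy at B3LYP-D3(BJ)/def2-SVP in the gas phase. Across the whole step you find a -35.0 kcal/mol reaction energy between the separate, relaxed molecules of the two sides, in electronic energy at B3LYP-D3(BJ)/def2-SVP in the gas phase.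

Now take the levels that share this functional, one basis set after another. The second of them gives a 10.6 kcal/mol barrier above the separated molecules, in electronic energy at B3LYP-D3(BJ)/6-31G(d)//B3LYP-D3(BJ)/def2-SVP in the gas phase. The step ends with a -36.0 kcal/mol reaction energy between the separate, relaxed molecules of the two sides, in electronic energy at B3LYP-D3(BJ)/6-31G(d)//B3LYP-D3(BJ)/def2-SVP in the gas phase. How far is that from the reference? With B3LYP-D3(BJ)/def2-SVP as the reference, B3LYP-D3(BJ)/6-31G(d)//B3LYP-D3(BJ)/def2-SVP moves the barrier, counted from the separated molecules, by no more than 0.1 kcal/mol, in electronic energy in the gas phase: the two values count as about the same.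

And the third basis set? Here the saddle point stands at an 18.3 kcal/mol barrier above the separated molecules, in electronic energy at B3LYP-D3(BJ)/def2-TZVP//B3LYP-D3(BJ)/def2-SVP in the gas phase. For the two sides you get a -25.7 kcal/mol reaction energy between the separate, relaxed molecules of the two sides, in electronic energy at B3LYP-D3(BJ)/def2-TZVP//B3LYP-D3(BJ)/def2-SVP in the gas phase. With B3LYP-D3(BJ)/def2-SVP as the reference, B3LYP-D3(BJ)/def2-TZVP//B3LYP-D3(BJ)/def2-SVP gives a barrier, counted from the separated molecules, that is 7.8 kcal/mol higher, in electronic energy in the gas phase.

Turn now to a second functional, taken with two basis sets. The first pairing yields an 11.0 kcal/mol barrier above the separated molecules, in electronic energy at M06-2X/6-31G(d)//B3LYP-D3(BJ)/def2-SVP in the gas phase. It goes with a -45.4 kcal/mol reaction energy between the separate, relaxed molecules of the two sides, in electronic energy at M06-2X/6-31G(d)//B3LYP-D3(BJ)/def2-SVP in the gas phase. With B3LYP-D3(BJ)/def2-SVP as the reference, M06-2X/6-31G(d)//B3LYP-D3(BJ)/def2-SVP moves the barrier, counted from the separated molecules, by no more than 0.5 kcal/mol, in electronic energy in the gas phase: the two values count as about the same.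

What does the second pairing give? The computed value is a 17.9 kcal/mol barrier above the separated molecules, in electronic energy at M06-2X/def2-TZVP//B3LYP-D3(BJ)/def2-SVP in the gas phase. Beside it stands a -36.1 kcal/mol reaction energy between the separate, relaxed molecules of the two sides, in electronic energy at M06-2X/def2-TZVP//B3LYP-D3(BJ)/def2-SVP in the gas phase. With B3LYP-D3(BJ)/def2-SVP as the reference, M06-2X/def2-TZVP//B3LYP-D3(BJ)/def2-SVP gives a barrier, counted from the separated molecules, that is 7.4 kcal/mol higher, in electronic energy in the gas phase.

One functional remains, used with the basis set of the geometry's own level. On the same structures it delivers a 9.9 kcal/mol barrier above the separated molecules, in electronic energy at PBE0-D3(BJ)/def2-SVP//B3LYP-D3(BJ)/def2-SVP in the gas phase. The two sides are then separated by a -41.8 kcal/mol reaction energy between the separate, relaxed molecules of the two sides, in electronic energy at PBE0-D3(BJ)/def2-SVP//B3LYP-D3(BJ)/def2-SVP in the gas phase. With B3LYP-D3(BJ)/def2-SVP as the reference, PBE0-D3(BJ)/def2-SVP//B3LYP-D3(BJ)/def2-SVP moves the barrier, counted from the separated molecules, by no more than 0.6 kcal/mol, in electronic energy in the gas phase: the two values count as about the same.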